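Here are the bonds that have to be made and broken in `C[N+:2]([BH3-:1])=[C:6](C1CC1)C1CC1>>C[N:2]([BH2:1])[CH:6](C1CC1)C1CC1`: H1-C6 forms and B1-H1 breaks. The step drawn here, read from left to right, is a hydride shift from boron to carbon in the Lewis adduct of a borane and an imine. The step starts from the Lewis adduct of the borane and the imine, and the B-N bond stays; the saddle point and the path are computed here for that adduct alone, in the gas phase.

Take the drawing slowly with me. What do you see on the left? B1 carries three hydrogens, H1 among them, and B1 is joined to N2. N2 carries a methyl group and is drawn with a double bond to C6. The formal charges are plus on N2 and minus on B1. The molecule also has two three-membered rings. Where do they stand? Both are attached to C6.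

And what do you see on the right? B1 keeps two hydrogens, C6 now holds the former H1, and C6-N2 drops to a single bond. The formal charges are gone from both B1 and N2. So what has to travel? H1 goes from B1 to C6, and you can see from the drawing that both of these atoms are bonded to N2.

Now for the path itself. For the energies, keep one convention in mind: unless something else is named, barriers are counted from the minimum at the reactant end of the path and given in electronic energy, in the gas phase, at B3LYP-D3(BJ)/def2-SVP. The path has a single stage. Where does the transition state lie? The transition state lies at 22% of the stretch of the path in which the bonds change. And how high does it stand? The calculation finds a barrier of 23.4 kcal/mol in electronic energy above the minimum at the reactant end of the path at B3LYP-D3(BJ)/def2-SVP in the gas phase, and right beside it stands a barrier of 21.9 kcal/mol in electronic energy above the minimum at the reactant end of the path at ωB97M-V/def2-TZVP//B3LYP-D3(BJ)/def2-SVP in the gas phase.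

You also need a measure for how far a bond has changed: by bond order is meant the Wiberg bond order in the IAO basis. How much of the change in the forming and breaking bonds is done at the transition state? The two forming and breaking bonds have made 18% of their change in bond order at the transition state, on average: by that measure (under 40% early, over 60% late) it is early; where it lies on the way, in per cent of the stretch, is another measure.

Now walk on along the path, and keep your eye on H1-C6 and B1-H1. 50% into the stretch of the path in which the bonds change, the electronic energy at B3LYP-D3(BJ)/def2-SVP in the gas phase stands at 14.5 kcal/mol above the minimum at the reactant end of the path; H1-C6 is 1.21 Å long (bond order 0.61), B1-H1 is 1.47 Å long (0.27). Stay with the same pair, H1-C6 and B1-H1, for one more look. 97% into that stretch the energy stands at 6.9 kcal/mol; H1-C6 is 1.12 Å long (bond order 0.86), B1-H1 is 1.96 Å long (0.05).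

From the point at 97% of that stretch the energy has 30.3 kcal/mol yet to fall to the minimum at the product end of the path. The calculation gives a reaction energy that comes to -23.4 kcal/mol in electronic energy between the minima at the two ends of the path at B3LYP-D3(BJ)/def2-SVP in the gas phase.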